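`Cn1[cH:9][cH:5][cH:1][c:3]1N`

Bonds to make and break, by label, all lie among C9, C5, C1 and C3: `Cn1[cH:9][cH:5][cH:1][c:3]1N>>CN1[C@@H:9]2[CH:5]=[CH:1][C@:3]12N`. A class here gathers steps in which the same bonds change; in this step a carbon-carbon bond forms, an aromatic carbon-carbon bond becomes a double bond, two aromatic carbon-carbon bonds become single bonds and two aromatic carbon-nitrogen bonds become single bonds; its fellow members are steps that start from one molecule, from two public data sets, recomputed here. In the steps of one class the same bonds change and the same ones share an atom; the members have at most 9 non-hydrogen atoms.

The reactant is a pyrrole: a five-membered aromatic ring of one nitrogen and four carbons, which run C3, C1, C5, C9 from the nitrogen round and back to it. A methyl group sits on the ring nitrogen. C3 bears an amino group, while C9, C5 and C1 each bear a hydrogen. C9 and C3 are both bonded to the ring nitrogen, and they have no bond to each other in the reactant. The step is a ring closure within one molecule: C9-C3 forms across the ring. Written as one Kekulé structure, the reactant has double bonds at C9-C5 and C1-C3 and a single bond at C5-C1. C9-C5 drops to a single bond, C1-C3 drops to a single bond, and C5-C1 rises to a double bond. No bond breaks. The product is bicyclic: a three-membered ring of the nitrogen, C9 and C3 shares the new bond with a four-membered ring of C9, C5, C1 and C3. C9 now bears the nitrogen, C5, C3 and its hydrogen; C3 bears the nitrogen, C1, C9 and the amino group.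

Both barriers count from the minimum at the reactant end of the path, at B3LYP-D3(BJ)/def2-SVP, with geometries and harmonic frequencies of that level, as an ideal gas at 298.15 K and 1 atm; in this class one molecule passes through the saddle point. A Gibbs free energy of activation adds to the electronic barrier the changes in zero-point energy, thermal enthalpy and, times minus the temperature, entropy. In free energy the barrier of this step reads 95.4 kcal/mol, in electronic energy 98.2 kcal/mol: they differ by the correction, -2.8 kcal/mol. 58 steps of the class are counted: their median correction is -1.8 kcal/mol, and four of five run from -2.8 kcal/mol to -0.9 kcal/mol; this step's correction lies at the lower end of that range. Taking 1.8 kcal/mol off the electronic barrier of each of these steps gave the one in free energy to within 1.0 kcal/mol in at least four cases in five: the margin to keep. Applied here the rule yields 96.4 kcal/mol, the calculation 95.4 kcal/mol; that leaves 1.0 kcal/mol, which is inside the margin.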